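`COC(=O)[C:5]1=[C:2](c2ccc(Cl)cc2)[N:6](C)[C:9](=[O:1])[C:4]1=[O:10]>>COC(=O)[C:5](/[C:2](c1ccc(Cl)cc1)=[N:6]/C)=[C:4]=[O:10].[C-:9]#[O+:1]`

`COC(=O)[C:5]1=[C:2](C(F)(F)F)[N:6](C)[C:9](=[O:1])[C:4]1=O>>COC(=O)[C:5](/[C:2](C(F)(F)F)=[N:6]/C)=[C:4]=O.[C-:9]#[O+:1]`

The two reactions shown share their class: either one, taken from left to right as drawn, is a loss of carbon monoxide from a pyrrole-2,3-dione to an imidoylketene.

The 4-chlorophenyl member and the trifluoromethyl member share one skeleton and one set of changes. On the left-hand side of each stands a single molecule built on a five-membered ring of four carbons and one nitrogen. In that ring N6 carries a methyl group, C9 and C4 are neighbouring carbonyl carbons, and C5 carries a methyl ester and is double-bonded to C2. On the right-hand side stand two molecules: carbon monoxide, made up of C9 and O1, and an open-chain imidoylketene, in which C4 is the ketene carbon and C2 is the imine carbon, double-bonded to N6.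

Two bonds break, N6-C9 and C9-C4, and the ring is gone. No two atoms that are apart on the left-hand side are bonded on the right-hand side. N6-C2 rises to a double bond, C4-C5 rises to a double bond, C5-C2 drops to a single bond, and C9-O1 rises to a triple bond.

The one group that is changed stands on C2, on both sides of the reaction. C2 is itself an atom whose bonds change, and it lies between N6 and C5. The 4-chlorophenyl member has a benzene ring there, with its chlorine at the ring position opposite the bond to C2. The trifluoromethyl member has a carbon bearing three fluorines there.

The reaction energies compared are electronic ones, for the gas phase; for both members the reaction energy is taken between the separate, relaxed molecules of the two sides, right-hand side less left-hand side; at neither level is a structure relaxed again: reactants and products stand as optimised at B3LYP-D3(BJ)/def2-SVP; two reaction energies within 1.0 kcal/mol of each other are too close to call; otherwise the more negative one is named as the lower. At B3LYP/def2-SVP the 4-chlorophenyl member shows a reaction energy of 36.0 kcal/mol, the trifluoromethyl member one of 31.2 kcal/mol; the two differ by 4.8 kcal/mol, with the trifluoromethyl member the lower. The reaction energies at B3LYP-D3(BJ)/def2-SVP are 40.1 kcal/mol (the 4-chlorophenyl member) and 35.2 kcal/mol (the trifluoromethyl member); the trifluoromethyl member's reaction energy is the lower of the two, by 4.9 kcal/mol. Run the trifluoromethyl member's reaction forwards and the 4-chlorophenyl member's backwards, on paper: the energy of that exchange is the trifluoromethyl member's reaction energy less the 4-chlorophenyl member's. From B3LYP/def2-SVP to B3LYP-D3(BJ)/def2-SVP, +4.1 kcal/mol is the shift of the 4-chlorophenyl member's reaction energy and +4.0 kcal/mol that of the trifluoromethyl member's; the difference was -4.8 kcal/mol and becomes -4.9 kcal/mol: a change of 0.1 kcal/mol. For 202 pairs from 139 reactions of the class, the median sizes are 3.9 kcal/mol for the shift of a reaction energy and 0.1 kcal/mol for the change of a difference; in eight pairs out of ten the change stays at 0.3 kcal/mol or less; 155 pairs can be ranked at B3LYP/def2-SVP, and at B3LYP-D3(BJ)/def2-SVP the ranking is unchanged in 148, reversed in none and lost, as too close, in 7; this pair was itself counted. If the pair is a new one of this class, no correction is applied: the difference at B3LYP/def2-SVP is taken over at B3LYP-D3(BJ)/def2-SVP, and eight times out of ten that misses by 0.3 kcal/mol or less; the lower member stays the lower in 148 of 155 pairs that can be ranked; the 0.1 kcal/mol of a difference compares with 3.9 kcal/mol for a reaction energy on its own: at least double; the counts compare one setting with the other and give no verdict on either level. The rule, applied to this pair, misses by 0.1 kcal/mol, within the 0.3 kcal/mol allowed; and the trifluoromethyl member keeps the lower reaction energy from B3LYP/def2-SVP to B3LYP-D3(BJ)/def2-SVP.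

How often such an estimate holds was counted on some computed cases of the class; for further cases it may hold less often.

On the same geometries the more reliable ωB97M-V/def2-TZVP gives reaction energies of +28.9 kcal/mol for the 4-chlorophenyl member and +24.4 kcal/mol for the trifluoromethyl member.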